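`CC[C@@H:2](C(F)(F)F)[C:7](=O)[CH:5]=[N+:3]=[N-:1]`

Which bonds have to be made and broken among C2, C5, C7, N3 and N1 in `CC[C@@H:2](C(F)(F)F)[C:7](=O)[CH:5]=[N+:3]=[N-:1]>>CC[C@@H:2](C(F)(F)F)[CH:5]=[C:7]=O.[N:3]#[N:1]`?

The step drawn here, read from left to right, is a Wolff rearrangement.

What is the reactant? `CC[C@H:2]([C:7](=O)[CH:5]=[N+:3]=[N-:1])C(F)(F)F` is a diazo ketone. Its carbonyl carbon, C7, is joined to the carbonyl oxygen, to C2 and to C5. The diazo group stands on C5: C5 is double-bonded to N3, and N3 is double-bonded to N1. As drawn, N3 carries a formal positive charge and N1 a formal negative charge.

What sits at the reacting carbons? C5 bears one hydrogen. C2 is a stereocentre and bears one hydrogen, an ethyl group and a trifluoromethyl group. These substituents stay on their carbons on both sides of the arrow.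

Which bonds change? One bond forms, C2-C5. Two bonds break: C2-C7 and C5-N3. Two further bonds change their order as drawn: C7-C5 rises to a double bond, and N3-N1 rises to a triple bond. All of this happens in the same step, and one molecule of reactant gives two molecules of product.

What is new in the products? `CC[C@H:2]([CH:5]=[C:7]=O)C(F)(F)F` is a ketene, and `N#N` is dinitrogen. In the ketene, C5 bears the hydrogen, C2 and the double bond to C7, while C7 bears the carbonyl oxygen and no carbon substituent of its own. The drawn configuration at C2 has C5 in the place that C7 held in the reactant. Neither product carries a formal charge.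

B3LYP-D3(BJ)/def2-SVP, gas phase, for energies, geometries and harmonic frequencies alike; in this class one molecule passes through the saddle point, and both barriers count from the reactant at its lowest located minimum.

Vibrations keep half a quantum each even at absolute zero: the zero-point energy; its change on the way to the saddle point goes into the barrier.

This reaction's barrier: 44.4 kcal/mol in electronic energy, 40.5 kcal/mol with zero-point energy; the correction is -3.9 kcal/mol.

Four in five of 104 counted reactions of the class show a correction from -3.9 kcal/mol to -3.3 kcal/mol, median -3.6 kcal/mol.

Taking 3.6 kcal/mol off the electronic barrier of each of these reactions gave the one with zero-point energy to within 0.3 kcal/mol in at least four cases in five: the margin to keep.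

44.4 kcal/mol less 3.6 kcal/mol leaves 40.8 kcal/mol; computed: 40.5 kcal/mol; the gap, 0.3 kcal/mol, lies inside the margin. With the geometries unchanged, a better level, ωB97M-V/def2-TZVP, gives this step an electronic barrier of 34.0 kcal/mol.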